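`O=C1CC[CH:10]=[C:2]1Br.N#Cc1cccc([C:5](=[O:4])[O:8][OH:3])c1>>O=C1CC[C@H:10]2[C@:2]1(Br)[O:3]2.N#Cc1cccc([C:5]([OH:4])=[O:8])c1`

`O=C1CC[CH:10]=[C:2]1Br.C1CC1[C:5](=[O:4])[O:8][OH:3]>>O=C1CC[C@@H:10]2[C@@:2]1(Br)[O:3]2.C1CC1[C:5]([OH:4])=[O:8]`

One class holds both reactions shown: taken from left to right as drawn, either one is an epoxidation of an alkene by a peracid (the Prilezhaev reaction).

The two reactions differ in a single group: the substituent on C5 of the peracid, a 3-cyanophenyl ring in the 3-cyanophenyl member and a cyclopropyl ring in the cyclopropyl member. Two molecules stand on the left-hand side of each. One is a bromocyclopentenone, with a double bond between C10 and C2 and with bromine on C2, the ring atom next to the ketone carbon. The other is the peracid, in which C5 carries O4 as its carbonyl oxygen and is also joined to O8; O8 is joined to O3, and O3 bears H3. The right-hand side has a bromo epoxy ketone, its three-membered oxygen ring fused to the five-membered carbon ring, and a carboxylic acid. Three bonds are new in both members: C10-O3 and C2-O3 close the epoxide, and H3-O4 forms on the acid. O3-H3 and O3-O8 break. C10-C2 drops to a single bond, C5-O4 drops to a single bond, and O8-C5 rises to a double bond. The changed group stands on C5 on both sides, in the peracid on the left and in the acid on the right. C5 is itself an atom whose bonds change, directly joined to O4 and O8. C2 and C10 lie in the other molecule on each side.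

A reaction energy is, for both members, the difference between the separate, relaxed molecules of the two sides, left-hand side subtracted from right-hand side; lower means more negative or less positive, and a lower member is named only where the two differ by more than 1.0 kcal/mol; at neither level is a structure relaxed again: reactants and products stand as optimised at B3LYP-D3(BJ)/def2-SVP; only the level changes; the reaction energies stay electronic and in the gas phase.

The 3-cyanophenyl member has a reaction energy of -44.1 kcal/mol at B3LYP-D3(BJ)/def2-SVP, the cyclopropyl member one of -42.4 kcal/mol; the 3-cyanophenyl member's reaction energy is the lower of the two, by 1.7 kcal/mol.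

Taken at B3LYP-D3(BJ)/def2-TZVP, the reaction energy is -40.9 kcal/mol in the 3-cyanophenyl member's case and -39.3 kcal/mol in the cyclopropyl member's; the difference comes to 1.6 kcal/mol, and the lower value belongs to the 3-cyanophenyl member.

The difference, the cyclopropyl member's reaction energy less the 3-cyanophenyl member's, is what a formal exchange would cost or give: the cyclopropyl member's reaction forwards together with the 3-cyanophenyl member's backwards.

From B3LYP-D3(BJ)/def2-SVP to B3LYP-D3(BJ)/def2-TZVP, +3.2 kcal/mol is the shift of the 3-cyanophenyl member's reaction energy and +3.1 kcal/mol that of the cyclopropyl member's: the difference goes from +1.7 kcal/mol to +1.6 kcal/mol, a change of 0.1 kcal/mol.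

Within the class (756 counted pairs from 492 reactions), one reaction energy shifts by 2.8 kcal/mol and a pair's difference by 0.2 kcal/mol (median sizes); in eight pairs out of ten the difference changes by 0.5 kcal/mol at most; 418 pairs can be ranked at B3LYP-D3(BJ)/def2-SVP, and at B3LYP-D3(BJ)/def2-TZVP the ranking is unchanged in 401, reversed in none and lost, as too close, in 17; the pairs counted for the class include this pair.

Given a further pair from this class, take the difference as it stands at B3LYP-D3(BJ)/def2-SVP and use that value at B3LYP-D3(BJ)/def2-TZVP: eight pairs out of ten stay within 0.5 kcal/mol; the lower member stays the lower in 401 of 418 pairs that can be ranked; one reaction energy alone shifts by 2.8 kcal/mol in the median, at least double the 0.2 kcal/mol of a difference; whether either level is right in itself, these counts do not say.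

This pair: a change of 0.1 kcal/mol in the difference, within the 0.5 kcal/mol that covers eight pairs in ten; and the 3-cyanophenyl member keeps the lower reaction energy from B3LYP-D3(BJ)/def2-SVP to B3LYP-D3(BJ)/def2-TZVP.

How often such an estimate holds was counted on some computed cases of the class; for further cases it may hold less often.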